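`CC(C)/[CH:4]=[S+:6]/[O-:1].C[C:9](C)=[CH:5]C=O>>CC(C)[C@@H:4]1[S:6][O:1][C@@H:5](C=O)[C:9]1(C)C`

`CC(C)/[CH:4]=[S+:6]/[O-:1].C[C:9](C)=[CH:5]CC#N>>CC(C)[C@@H:4]1[S:6][O:1][C@@H:5](CC#N)[C:9]1(C)C`

The two reactions shown share their class: either one, taken from left to right as drawn, is a 1,3-dipolar cycloaddition of a sulfine (a thiocarbonyl oxide) to an alkene.

Same sulfine on the left-hand side of both reactions, and the same labels on the reacting atoms, so one account of the bonds covers both. Left-hand side: the sulfine, with a double bond between C4 and S6, a formal positive charge on S6 and a formal negative charge on O1, next to an alkene with its double bond between C9 and C5. Right-hand side: one molecule, a five-membered ring running C4, S6, O1, C5, C9 and back to C4, with no formal charges. New on the right: C4-C9 and O1-C5, two bonds that form. Gone are the two double bonds: C4-S6 drops to a single bond, and C9-C5 drops to a single bond.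

Now the one group that is changed. It sits directly on C5, an atom whose bonds change, on both sides of each reaction. In the formyl member that is the formyl group, bonded to C5 through its carbonyl carbon. In the cyanomethyl member it is the cyanomethyl group, bonded to C5 through its methylene carbon, which puts the cyano group one atom away from C5.

The four reaction energies are electronic energies, computed at B3LYP-D3(BJ)/def2-SVP; the four numbers rest on the structures optimised in the gas phase; a difference of 1.0 kcal/mol or less is too close to call; above that, the lower reaction energy is the more negative or less positive one; one definition serves both members: right-hand side less left-hand side, taken between the separate, relaxed molecules of the two sides.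

In the gas phase, -35.6 kcal/mol is computed as the reaction energy of the formyl member, -41.5 kcal/mol as that of the cyanomethyl member: a difference of 5.9 kcal/mol, and the cyanomethyl member lies lower.

The formyl member's reaction energy in a conductor-like polarizable continuum model of toluene amounts to -33.3 kcal/mol, the cyanomethyl member's to -40.2 kcal/mol; the difference comes to 6.9 kcal/mol, and the lower value belongs to the cyanomethyl member.

On paper, the cyanomethyl member's reaction forwards and the formyl member's backwards add up to an exchange, whose energy is the cyanomethyl member's reaction energy less the formyl member's.

From the gas phase to the conductor-like model of toluene, +2.3 kcal/mol is the shift of the formyl member's reaction energy and +1.3 kcal/mol that of the cyanomethyl member's; the difference was -5.9 kcal/mol and becomes -6.9 kcal/mol: a change of 1.0 kcal/mol.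

From 376 reactions of this class 480 pairs were formed and counted: 0.3 kcal/mol is the median size of a difference's change, 1.8 kcal/mol that of a reaction energy's shift; in eight pairs out of ten the change is 0.5 kcal/mol or less; a lower member is named in the gas phase in 374 pairs; in the conductor-like model of toluene that member stays lower in 364, gives way in none, and the call is too close in 10; this pair is part of that count.

For one more pair from the class, the difference in the gas phase serves as the estimate in the conductor-like model of toluene, to within 0.5 kcal/mol eight times out of ten; of the 374 ranked pairs the ranking survives in 364; single reaction energies are shifted at least twice as much, 1.8 kcal/mol against 0.3 kcal/mol in the median; whether the continuum model is right in itself, these counts do not say.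

The rule, applied to this pair, misses by 1.0 kcal/mol, outside the 0.5 kcal/mol allowed; in the gas phase as in the conductor-like model of toluene, the lower reaction energy belongs to the cyanomethyl member.

How often such an estimate holds was counted on some computed cases of the class; for further cases it may hold less often.

The def2-SVP basis is too small for the bonds of oxidised sulfur. B3LYP-D3(BJ)/def2-SVP puts the gas-phase reaction energies too low: on the same geometries ωB97M-V/def2-TZVP gives -29.3 kcal/mol for the formyl member and -33.6 kcal/mol for the cyanomethyl member.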